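`CC[N-:6]/[N+:1](C)=[N:8]/C.FC(F)(F)[C:7]#[CH:5]`

How high is the barrier when this nitrogen chain closes a ring onto the triple bond with the trifluoromethyl group, and how far does it differ from one surrounding to the next?

Start with the groups on the reacting atoms. One partner is a chain of three nitrogens. N6, at one end, carries an ethyl group and the negative formal charge. N1, in the middle, carries a methyl group and the positive formal charge. N8, at the other end, carries a methyl group and is joined to N1 by a double bond. The other partner has a triple bond, C7-C5. C7 carries the trifluoromethyl group, and C5 carries one hydrogen. Written out with these labels, the step is `CC[N-:6]/[N+:1](C)=[N:8]/C.FC(F)(F)[C:7]#[CH:5]>>CC[N:6]1[N:1](C)[N:8](C)[C:7](C(F)(F)F)=[CH:5]1`.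

Now look at the ends. The chain offers two end atoms, N6 and N8, and the triple bond offers two carbons, C5 and C7. In the product on the right, N6 is bonded to C5 and N8 is bonded to C7, so two new bonds form and a ring closes. Count around that ring: N6, N1, N8, C7, C5. It has five members, three nitrogens and two carbons. The nitrogen with the ethyl group is bonded to the carbon with the hydrogen, and N8 is bonded to the carbon with the trifluoromethyl group.

Next, look at the bonds already there. The drawing has a double bond between N8 and N1 on the left and a single bond on the right, so N8-N1 drops to a single bond. The triple bond on the left is a double bond on the right, so C7-C5 drops to a double bond. The product is drawn without formal charges, and each ring nitrogen has three single bonds.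

All of this belongs to a single step, and at its transition state the reacting atoms form a ring of five atoms. What remains is the height of that saddle point.

Energies are electronic, at B3LYP-D3(BJ)/def2-SVP; the barrier is counted from the complex of the two partners; each number in a solvent rests on single points at the gas-phase geometries and is set against the gas phase; 0.5 kcal/mol or less counts as about the same. The calculation gives the ring closure a barrier of 8.7 kcal/mol in the gas phase. In acetonitrile the conductor-like model lowers the barrier by 1.4 kcal/mol and SMD lowers it by 2.0 kcal/mol. In toluene the conductor-like model lowers the barrier by 0.7 kcal/mol and SMD lowers it by 1.1 kcal/mol. In the conductor-like model the barrier comes out 0.7 kcal/mol lower in acetonitrile than in toluene. The trifluoromethyl group stands on C7 at both ends of the step. The charges are IAO charges. The labelled atoms are N6, N1 and N8 of the nitrogen chain and C5 and C7 of the triple bond; N6-C5 and N8-C7 form as new bonds, N8-N1 drops to a single bond and C7-C5 drops to a double bond. The labelled atoms bear 0.20 e less charge, whatever its sign, at the transition state than at the reactant end of the path. In every 100 steps computed alike whose labelled atoms bear over 0.10 e less charge, signs aside, at the transition state, acetonitrile in the conductor-like model lowers the barrier in 30, raises it in 35 and leaves it about the same in 35: this step belongs to the 30 with the lower barrier; in SMD acetonitrile lowers this step's barrier.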